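The bonds to be made and broken are read from the labelled reaction: `CC(C)[C@@H]1[C@@H](C)[C@:4]2(C)[N:9]=[N:2][C@H:7]1[N:5]=[N:8]2>>CC(C)[C@@H]1[C@@H](C)[C:4](C)=[N:9][N:2]=[CH:7]1.[N:5]#[N:8]`. C4-N8 and N5-C7 break, and between atoms not yet joined no new bond forms. As drawn, from left to right, this step is a retro-Diels-Alder loss of dinitrogen from the bicyclic adduct of an azine and an alkene.

The reactant, `CC(C)[C@@H]1[C@@H](C)[C@:4]2(C)[N:9]=[N:2][C@H:7]1[N:5]=[N:8]2`, has C4 and C7 as its bridgeheads, and three bridges of two atoms each link them. One bridge is the pair N2 and N9, joined by a double bond, with N9 on C4 and N2 on C7. The second is the pair N5 and N8, also joined by a double bond, with N8 on C4 and N5 on C7. The third bridge consists of two saturated carbon atoms. Any two of the bridges close a six-membered ring.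

C4 bears a methyl group and no hydrogen atom; its four neighbours are the methyl carbon, N8, N9 and one carbon of the third bridge. C7 bears a hydrogen atom, and its other neighbours are N2, N5 and the remaining bridge carbon. The bridge carbon next to C4 carries a methyl group and a hydrogen atom, and the bridge carbon next to C7 carries an isopropyl group and a hydrogen atom. The two breaking bonds thus end on different carbons: C4-N8 on the bridgehead with the methyl group, N5-C7 on the bridgehead with the hydrogen atom.

Both breaking bonds belong to the same bridge, so the unit of N5 and N8 leaves whole. It departs as `[N:5]#[N:8]`, in which N5 and N8 are joined by a triple bond. In the remaining skeleton, C4-N9 rises to a double bond, C7-N2 rises to a double bond, and N2-N9 drops to a single bond. The organic product, `CC(C)[C@@H]1[C@@H](C)[C:4](C)=[N:9][N:2]=[CH:7]1`, is a single six-membered ring of C4, N9, N2, C7 and the two bridge carbons. Its two carbon-nitrogen double bonds are linked through N2-N9. C4 keeps its methyl group and C7 its hydrogen atom, the two bridge carbons keep their groups and remain stereocentres as drawn, and no hydrogen atom moves. One molecule gives two.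

Energies are electronic, at B3LYP-D3(BJ)/def2-SVP in the gas phase, counted from the minimum at the reactant end of the path; how far a bond has come means the share made of its change in Wiberg bond order between the path's two ends. 9.3 kcal/mol is the barrier, -34.8 kcal/mol the reaction energy. The saddle point in numbers: C4-N8 1.84 Å (bond order 0.54) and N5-C7 1.79 Å (bond order 0.58). On the mean the two breaking bonds have come 42% of their way at the saddle point; the 376 steps of its class computed alike show a median of 39%, eight of ten between 36% and 42%: this step lies at the upper edge of that span, within a point of its end. Of these steps the half with a reaction energy of -35.3 kcal/mol or under has its saddle points at a median of 38%, the other half at 39%: within a point of each other: in this class the two halves do not part; this step is of the less downhill half. Three classes, computed alike and ordered by their median reaction energies, each with that median and, behind it, the median of how far the bonds have come at its saddle points: this step's own class, 376 steps: -35.3 kcal/mol, 39%; 206 steps of the kind a propargyl Claisen-type [3,3]-sigmatropic rearrangement to an allene: -23.6 kcal/mol, 39%; 218 steps of the kind a [1,5]-sigmatropic shift of a silyl group around a cyclopentadiene ring: +1.8 kcal/mol, 51%. In this step's class the bonds have come within 3 points of the class's median in eight of ten or more of the steps: so much to allow for on a next step of the class.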